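`N[C:4](=O)[NH:6][C:9](O)=[CH2:1]`

C4-C1 has to be made and N6-C4 has to be broken in `N[C:4](=O)[NH:6][C:9](O)=[CH2:1]>>[H]/[N:6]=[C:9](\O)[CH2:1][C:4](N)=O`. A carbon-carbon bond forms, a carbon-nitrogen bond breaks, a carbon-nitrogen single bond becomes a double bond and a carbon-carbon double bond becomes a single bond: this pattern the step shares with the other members of its class, steps that start from one molecule, all from two public data sets, all recomputed at one level. In the steps of one class the same bonds change and the same ones share an atom; the members have at most 10 non-hydrogen atoms.

The reactant `[CH2:1]=[C:9](O)[NH:6][C:4](N)=O` is a urea with a substituent on one nitrogen. That nitrogen, N6, carries one hydrogen and joins two carbons. C4 is the urea carbon, with its carbonyl oxygen and its amino group. C9 is the inner carbon of a vinyl unit: it bears a hydroxyl group and is double-bonded to C1, a terminal methylene carbon with two hydrogens. A hydroxyl group on a carbon-carbon double bond makes this part of the molecule an enol. The reacting atoms lie along one open chain, C4, N6, C9, C1, with C4 and C1 at its two ends. At the saddle point these reacting atoms form a ring of four atoms.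

C4-C1 forms and N6-C4 breaks, which hands C4 from the nitrogen to the methylene carbon. C9-C1 drops to a single bond and N6-C9 rises to a double bond. The product `[H]/[N:6]=[C:9](\O)[CH2:1][C:4](N)=O` has a new chain of three carbons. C1 is now a methylene group between C4 and C9, C4 is an amide carbon, and C9 carries the hydroxyl group and the double bond to N6, an imine nitrogen with one hydrogen and no other neighbour.

Measured from the minimum at the reactant end of the path, the two barriers share one level, B3LYP-D3(BJ)/def2-SVP, which also gave geometries and harmonic frequencies; the gas counts as ideal, 1 atm, 298.15 K; in this class one molecule passes through the saddle point. A free energy of activation holds more than the electronic barrier: the changes in zero-point energy and thermal enthalpy, and the entropy change times minus the temperature. This step's barrier: 58.1 kcal/mol in electronic energy, 56.9 kcal/mol in free energy; the correction is -1.2 kcal/mol. -1.7 kcal/mol is the median correction over 194 of the class's steps, and -3.4 kcal/mol to -0.6 kcal/mol holds four in five of them; the step told here lies inside that range. With only the electronic barrier of a further step in hand: take off 1.7 kcal/mol, keep 1.7 kcal/mol as margin; at least four of five counted steps lay inside. Checked on this step itself: 56.4 kcal/mol from the rule, 56.9 kcal/mol from the calculation, a distance of 0.5 kcal/mol, inside the margin.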